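In `CC(C)C[C@@H:5](C)[C:4](=O)[N:9]=[N+:2]=[N-:7]>>CC(C)C[C@@H:5](C)[N:9]=[C:4]=O.[N:2]#[N:7]` one bond has to be made, C5-N9, and two have to be broken, C5-C4 and N9-N2. As drawn, from left to right, this step is a Curtius rearrangement.

What is the reactant? It is an acyl azide, a single open-chain molecule with no ring in it. C4 is the carbonyl carbon: it bears a double-bonded oxygen, a single bond to C5 and a single bond to N9. From N9 the azide chain runs on through N2 to N7, with two double bonds drawn along it, a formal positive charge on N2 and a formal negative charge on N7.

What sits at the reacting carbon C5? It carries four different substituents: a hydrogen, a methyl group, an isobutyl group and C4. It is drawn as a stereocentre. The hydrogen, the methyl group and the isobutyl group stay on C5 on both sides of the arrow, and their atoms are unlabelled.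

What becomes of the bonds that survive the step? C4-N9, drawn single in the reactant, rises to a double bond. N2-N7, drawn double in the reactant, rises to a triple bond.

What is new in the products? One molecule gives two. The first is an isocyanate: C5 now bears N9 in the place that C4 held in the stereo mark, and C4, which keeps its oxygen, stands between two double bonds. The second is dinitrogen, neutral, made of N2 and N7.

Electronic energies in the gas phase, barriers from the reactant at its lowest located minimum; both levels on geometries from B3LYP-D3(BJ)/def2-SVP.

-7.9 kcal/mol: by so much this step's barrier moves from B3LYP-D3(BJ)/def2-SVP, 33.7 kcal/mol, to ωB97M-V/def2-TZVP, 25.8 kcal/mol. Eight of ten of the 203 steps of its class computed alike show a move between -9.1 kcal/mol and -7.2 kcal/mol, with a median of -8.0 kcal/mol: this step lies inside that span. What to allow for on a next step of this class computed alike: 1.1 kcal/mol around the barrier at B3LYP-D3(BJ)/def2-SVP with the class's median added, as in eight of ten or more of these steps. Held against this step: the sum, 25.7 kcal/mol, lies 0.1 kcal/mol from the barrier at ωB97M-V/def2-TZVP, 25.8 kcal/mol: inside the allowance.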